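Read the drawing from the groups outward: `C[C:11]1=[CH:8][CH:4]=[C:3](c2ccoc2)[CH2:9][CH2:6]1.Cl[C:13]#[CH:12]>>C[c:11]1[cH:8][cH:4][c:3](-c2ccoc2)[cH:9][cH:6]1.Cl[CH:13]=[CH2:12]`. The carbon ring of `C[C:11]1=[CH:8][CH:4]=[C:3](c2ccoc2)[CH2:9][CH2:6]1` has two neighbouring methylene carbons, C9 and C6. C9 is bonded to C3, which carries a furan ring, and C6 is bonded to C11, which carries a methyl group. The ring's two double bonds, C11-C8 and C4-C3, are joined through the single bond C8-C4. The partner, `[CH:12]#[C:13]Cl`, is chloroethyne, with the triple bond C12-C13; C13 carries the chlorine and C12 carries a hydrogen.

The step drawn here, read from left to right, is a transfer of two hydrogens from a cyclohexadiene to an alkyne, drawn as one step.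

On the ring side, one hydrogen leaves each methylene carbon: the C9-H9 bond breaks and the C6-H6 bond breaks. On the alkyne side, H9-C12 forms at the carbon carrying hydrogen, and H6-C13 forms at the carbon carrying chlorine. C12-C13 drops to a double bond, giving vinyl chloride, in which C13 bears chlorine and the former H6, and C12 bears two hydrogens, one of them the former H9. What is new on the other side is a benzene ring: C9 and C6 now each bear one hydrogen, C9-C6, C9-C3, C6-C11 and C8-C4 gain double-bond character, and C11-C8 and C4-C3, drawn double in the diene, become bonds of that ring.

B3LYP-D3(BJ)/def2-SVP for energies, geometries and harmonic frequencies alike, ideal gases at 298.15 K and 1 atm each; in this class two molecules meet at the saddle point, and barriers count from the separated molecules. To the electronic barrier are added the changes in zero-point energy and thermal enthalpy and the entropy term, which is minus the temperature times the change in entropy. On this step a correction of +7.9 kcal/mol links the electronic barrier, 21.0 kcal/mol, to the barrier in free energy, 28.9 kcal/mol. +11.3 kcal/mol is the entropy term by itself: where two molecules moved and turned freely, one unit does so at the saddle point, and the rest has become vibration. 46 of this class's steps give a median correction of +7.6 kcal/mol; their middle four fifths span +7.1 kcal/mol to +9.1 kcal/mol; the step told here lies inside that range. Expect a further step's barrier in free energy to be its electronic barrier plus 7.6 kcal/mol, with a margin of 1.5 kcal/mol, as in at least four of five counted steps of the class. Applied here the rule yields 28.6 kcal/mol, the calculation 28.9 kcal/mol; that leaves 0.3 kcal/mol, which is inside the margin. B3LYP-D3(BJ)/def2-SVP puts this step's electronic barrier too low: on the same geometries ωB97M-V/def2-TZVP gives 32.0 kcal/mol.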